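Draw the two amine-boranes side by side. In `[BH3-:9][NH+:4](CC)CC` the nitrogen N4 carries two ethyl groups; in `[BH3-:9][NH+:4](CC(=O)OC)CC(=O)OC` the same nitrogen carries two (methoxycarbonyl)methyl groups, each with an ester group at the end of a one-carbon link. The reacting core is the same in both: N4 holds the hydrogen H4 and is bonded to the boron B9, and B9 holds H9 among its three hydrogens. The partner in both is carbon dioxide, `O=[C:5]=[O:8]`. In one step, H4 moves from N4 to O8 and H9 moves from B9 to C5, giving formic acid, `O=[CH:5][OH:8]`, and a boron-nitrogen compound, `[BH2:9][N:4](CC)CC` from the ethyl member and `[BH2:9][N:4](CC(=O)OC)CC(=O)OC` from the (methoxycarbonyl)methyl member. Two bonds form, H4-O8 and H9-C5, and two break, H4-N4 and B9-H9. The varied groups sit directly on N4, an atom that gives up a hydrogen, and right next to B9.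

What does this swap do to the barrier? Which of the four bonds shows a difference at the transition state, the one on N4 or those further out? Where does the step end in each case?

Energies come first, and the level is ωB97M-V/def2-TZVP//B3LYP-D3(BJ)/def2-SVP in the gas phase and the energies are given in electronic energy, unless something else is named; a barrier is counted from the separated molecules. For the step as drawn, from the (methoxycarbonyl)methyl member to the ethyl member the barrier in electronic energy above the separated molecules at ωB97M-V/def2-TZVP//B3LYP-D3(BJ)/def2-SVP in the gas phase goes down by 4.6 kcal/mol, from 28.3 kcal/mol to 23.7 kcal/mol.

Now the bonds at the transition state, where by bond order is meant the Wiberg bond order in the IAO basis, at B3LYP-D3(BJ)/def2-SVP. The groups stand on N4. The bond to ask about next is H4-N4, and the comparison also takes in the four forming and breaking bonds as a set: the two members are about the same in the mean share of their change in bond order that the four forming and breaking bonds have made and the share of its change in bond order that H4-N4 has made, all at the transition state.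

Where has H4 got to on its way to the oxygen? The share of its change in bond order that H4-O8 has made at the transition state of the ethyl member, 49%, is smaller than that at the transition state of the (methoxycarbonyl)methyl member, 55%.

Next comes the boron side of the molecule, one atom away from the varied groups. How far has B9-H9 come? The share of its change in bond order that B9-H9 has made at the transition state of the ethyl member, 70%, is larger than that at the transition state of the (methoxycarbonyl)methyl member, 60%. And the new bond from H9 to the carbon of carbon dioxide? The share of its change in bond order that H9-C5 has made at the transition state of the ethyl member, 70%, is larger than that at the transition state of the (methoxycarbonyl)methyl member, 60%.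

How do the bonds stand against one another inside each member? For the ethyl case, H9-C5 and B9-H9 are about equally far along at the transition state of the ethyl member, and at the transition state of the ethyl member, H9-C5 is further along than H4-N4. On the nitrogen side of that same structure, at the transition state of the ethyl member, H4-O8 and H4-N4 are about equally far along. Turning to the ester-bearing case, B9-H9 and H9-C5 are about equally far along at the transition state of the (methoxycarbonyl)methyl member.

How evenly do the bonds change over the step? The synchronicity at the transition state of the (methoxycarbonyl)methyl member, 0.95, is larger than that at the transition state of the ethyl member, 0.89. As for the place of the saddle point along the path, the transition state is central in both members.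

The step ends at the separated products, and there the reaction energy in electronic energy between the separate, relaxed molecules of the two sides at ωB97M-V/def2-TZVP//B3LYP-D3(BJ)/def2-SVP in the gas phase for the (methoxycarbonyl)methyl member, 1.7 kcal/mol, and that for the ethyl member, 1.3 kcal/mol, are about the same.

One pair of barriers remains, from the method used for the geometries: the barrier in electronic energy above the separated molecules at B3LYP-D3(BJ)/def2-SVP in the gas phase for the ethyl member, 16.2 kcal/mol, is lower than that for the (methoxycarbonyl)methyl member, 20.3 kcal/mol.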